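The question is this: for the step `C[C:5]1(C)[CH:1]=[C:2](C(=O)C(F)(F)F)[CH:6]=[CH:7][S:3]1>>C[C:5](C)=[CH:1]/[C:2](C(=O)C(F)(F)F)=[CH:6]\[CH:7]=[S:3]`, how high is the barrier, how long is S3-C5 at the transition state, and where along the path does that transition state lie?

The forecaster thought that electrons would flow in a cycle over six centres on the way from the ring to the open chain. The step drawn here, read from left to right, is a six-electron ring opening of a 2H-thiopyran, in which the bond from sulfur to the saturated ring carbon breaks, to an open-chain thiocarbonyl compound with a cis middle double bond.

The structures can be read directly. The ring as drawn has six atoms, in the sequence S3, C5, C1, C2, C6, C7. C5 is saturated and bears two methyl groups, and C2 bears the trifluoroacetyl group. In the ring, C1-C2 and C6-C7 are drawn double, while S3-C7, C5-C1 and C2-C6 are drawn single. On the right of the arrow S3-C5 breaks. S3-C7, C5-C1 and C2-C6 rise to double bonds, and C1-C2 and C6-C7 drop to single bonds. The open chain ends in a thiocarbonyl group at C7.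

The forecaster reasoned that the two methyl groups would make C5 tertiary. It expected them to stabilise the partial positive character building on C5 as the bond to sulfur stretches. It assumed that the trifluoroacetyl group would pull density from the chain and would give some further help. The forecaster judged the weak carbon-sulfur double bond of the open chain to be the main cost of the opening. It concluded that the opening should be clearly endothermic. It inferred that the transition state would resemble the product and would lie late. It pictured S3-C5 as stretched beyond a normal single bond at that point. The forecaster argued that the cyclic electron flow and the methyl groups would keep the barrier under that of a bare carbon-sulfur scission, and that the less favourable product should keep it above analogous oxygen cases.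

Now to the calculation, with the energies taken up front. What follows is electronic energy at M06-2X/def2-TZVP on geometries from B3LYP-D3(BJ)/def2-SVP in the gas phase, with each barrier counted from the minimum at the reactant end of the path, wherever nothing else is named. The step as a whole comes with a 26.6 kcal/mol reaction energy in electronic energy between the minima at the two ends of the path at M06-2X/def2-TZVP//B3LYP-D3(BJ)/def2-SVP in the gas phase. For the passage over the saddle point the calculation gives a barrier that comes to 32.1 kcal/mol in electronic energy above the minimum at the reactant end of the path at M06-2X/def2-TZVP//B3LYP-D3(BJ)/def2-SVP in the gas phase. The blind forecast of 31.0 kcal/mol for the barrier in electronic energy above the minimum at the reactant end of the path at M06-2X/def2-TZVP//B3LYP-D3(BJ)/def2-SVP in the gas phase was 1.1 kcal/mol too low, which counts as a hit.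

Geometry is the second matter, and the breaking bond is the one to look at. The optimised ring has an S3-C5 distance of 1.86 Å at the reactant end of the path. The saddle point carries a single imaginary frequency of 235i cm-1. Its structure shows an S3-C5 distance of 2.67 Å at the transition state. The forecast of 2.45 Å for S3-C5 was 0.22 Å too short.

The remaining matter is the electronic look of the saddle point, bond by bond. By bond order is meant the Wiberg bond order in the IAO basis, by charge the IAO charge, at B3LYP-D3(BJ)/def2-SVP. Along the path the bonds change in one stage. The breaking bond stands at S3-C5 with a bond order of 0.25 at the transition state. Then come S3-C7 with a bond order of 1.58, C5-C1 with a bond order of 1.48 and C2-C6 with a bond order of 1.40. The bonds drawn double in the ring stand at C1-C2 with a bond order of 1.29 and C6-C7 with a bond order of 1.36. Measured along its own way from ring to chain, S3-C5 has covered 76% of the way to its product bond order. On the position of the saddle point along the path, the blind forecast that the transition state would be late holds: the saddle point is late.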